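`CO[C@@:11]12[CH:1]=[CH:8][C@@H:4]([CH2:7][CH2:3]1)[C:5]([N+](=O)[O-])=[C:10]2C(F)(F)F`

Notes to self: one saddle point, several barriers. C11 carries the methoxy group and C4 carries a hydrogen, and these two bridgeheads are tied together by the two-carbon bridge of C7 and C3. Next to C11 sits C10 with the trifluoromethyl group; next to C4 sits C5 with the nitro group. C1-C8 and C5-C10 are both drawn double.

Drawn out, the step is `CO[C@@:11]12[CH:1]=[CH:8][C@@H:4]([CH2:7][CH2:3]1)[C:5]([N+](=O)[O-])=[C:10]2C(F)(F)F>>CO[c:11]1[cH:1][cH:8][cH:4][c:5]([N+](=O)[O-])[c:10]1C(F)(F)F.[CH2:7]=[CH2:3]`. Two bonds break, C11-C3 and C4-C7. C7-C3 rises to a double bond. The bridge departs as ethene, `C=C`, and the ring remains as the arene `COc1cccc([N+](=O)[O-])c1C(F)(F)F`, still carrying all three of its groups.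

As drawn, from left to right, this step is a retro-Diels-Alder loss of an alkene from a bicyclooctadiene to an arene.

Questions for this step: how high is the barrier, and which number do I mean when I say "the barrier"? How far does each kind of energy move it? Where does the step end?

The level is ωB97M-V/def2-TZVP//B3LYP-D3(BJ)/def2-SVP in the gas phase and the energies are given in electronic energy, unless something else is named; a barrier is counted from the reactant at its lowest located minimum. The calculation places the saddle point at a 33.1 kcal/mol barrier at ωB97M-V/def2-TZVP//B3LYP-D3(BJ)/def2-SVP in the gas phase, in electronic energy, above the reactant at its lowest located minimum.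

Now walk through the kinds of energy, one at a time. With zero-point energy included, the same saddle point comes out at a 30.6 kcal/mol barrier at ωB97M-V/def2-TZVP//B3LYP-D3(BJ)/def2-SVP in the gas phase, in electronic energy with zero-point energy, above the reactant at its lowest located minimum. At B3LYP-D3(BJ)/def2-SVP in the gas phase, electronic energy with zero-point energy in place of electronic energy lowers the barrier, counted from the reactant at its lowest located minimum, by 2.5 kcal/mol.

Enthalpy is next, and here the step shows a 30.9 kcal/mol barrier at ωB97M-V/def2-TZVP//B3LYP-D3(BJ)/def2-SVP in the gas phase, in enthalpy, above the reactant at its lowest located minimum. At B3LYP-D3(BJ)/def2-SVP in the gas phase, enthalpy in place of electronic energy lowers the barrier, counted from the reactant at its lowest located minimum, by 2.2 kcal/mol.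

The free energy of activation is the gap in Gibbs free energy between the saddle point and the reactant minimum, the quantity that enters the rate constant in transition state theory. For this step the computed value is a 30.3 kcal/mol barrier at ωB97M-V/def2-TZVP//B3LYP-D3(BJ)/def2-SVP in the gas phase, in free energy (harmonic, 1 atm), above the reactant at its lowest located minimum. At B3LYP-D3(BJ)/def2-SVP in the gas phase, free energy (harmonic, 1 atm) in place of electronic energy lowers the barrier, counted from the reactant at its lowest located minimum, by 2.8 kcal/mol.

Two choices remain inside the free energy. Treating the low modes differently gives a 30.3 kcal/mol barrier at ωB97M-V/def2-TZVP//B3LYP-D3(BJ)/def2-SVP in the gas phase, in free energy (low modes after Grimme, 1 atm), above the reactant at its lowest located minimum. Changing the standard state gives a 30.3 kcal/mol barrier at ωB97M-V/def2-TZVP//B3LYP-D3(BJ)/def2-SVP in the gas phase, in free energy (harmonic, 1 M), above the reactant at its lowest located minimum. Making both changes at once gives a 30.3 kcal/mol barrier at ωB97M-V/def2-TZVP//B3LYP-D3(BJ)/def2-SVP in the gas phase, in free energy (low modes after Grimme, 1 M), above the reactant at its lowest located minimum.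

Last, where the step leads. The step ends with a reaction energy of -2.1 kcal/mol at ωB97M-V/def2-TZVP//B3LYP-D3(BJ)/def2-SVP in the gas phase, in electronic energy, between the minima at the two ends of the path. The path also shows a reaction energy of -8.5 kcal/mol at B3LYP-D3(BJ)/def2-SVP in the gas phase, in electronic energy, between the minima at the two ends of the path.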